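How high is the climb for the far end of this open chain to swing round and close a ring? Start with the drawing: `COC[C:8](=[CH2:1])[N-:4][N+:9]#[C:5]c1ccccc1>>COC[C:8]1=[N:4][N:9]=[C:5](c2ccccc2)[CH2:1]1`

As drawn, from left to right, this step is a 1,5-electrocyclisation of an N-vinyl nitrile imine.

Now read the structures with me. What do you see on the left? N4 carries a formal negative charge and N9 a formal positive one. N9 is triply bonded to C5, and C5 carries the phenyl ring. At the other end, N4 is bonded to C8, which bears the methoxymethyl group and a double bond to the methylene carbon C1.

What do you see on the right? The product is a five-membered ring of three carbons and two nitrogens.

Which bonds have to change, then? C5-C1 forms, and the drawing shows no bond breaking. C8-C1 drops to a single bond, N4-C8 rises to a double bond, and C5-N9 is drawn triple on the left and double on the right.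

That leaves you three questions. How far has the new bond come at the saddle point? Does charge move between the two closing carbons? And what does the step cost?

Take the geometry and the bonding. Charges are IAO charges and bond orders are Wiberg bond orders in the IAO basis, at B3LYP-D3(BJ)/def2-SVP. The calculation shows C5-C1 at 2.41 Å at the transition state, and C5-C1 at 1.50 Å at the product end of the path. In bonding terms, C5-C1 has made 27% of its change in bond order at the transition state, with a bond order of 0.32 for C5-C1. What about the drawn double and triple bonds? The same structure has a bond order of 1.54 for C8-C1, a bond order of 1.31 for N4-C8 and a bond order of 1.98 for C5-N9. Where does that put it on the path? Here the saddle point is early, and the path has a single stage.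

Now the charges. Compare C5 with a charge of 0.05 e at the reactant end of the path with C5 with a charge of 0.05 e at the transition state. Then compare C1 with a charge of -0.39 e at the reactant end of the path with C1 with a charge of -0.38 e at the transition state.

So what about the climb? Barriers are counted from the reactant at its lowest located minimum; unless something else is named they are given in enthalpy, in the gas phase, at ωB97M-V/def2-TZVP//B3LYP-D3(BJ)/def2-SVP. For this ring closure the calculation gives an 11.9 kcal/mol barrier in enthalpy above the reactant at its lowest located minimum at ωB97M-V/def2-TZVP//B3LYP-D3(BJ)/def2-SVP in the gas phase. And where does the step end? It ends with a -50.4 kcal/mol reaction energy in enthalpy between the separate, relaxed molecules of the two sides at ωB97M-V/def2-TZVP//B3LYP-D3(BJ)/def2-SVP in the gas phase.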